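From the labels of `O[CH:8]=[O:2].CC(C)[CH2:3][OH:5]>>O[CH2:8][OH:2].CC(C)[CH:3]=[O:5]` the bonds to be made are C8-H3 and O2-H5, those to be broken C3-H3 and O5-H5. The bonds that change in this step: a carbon-hydrogen bond forms, a hydrogen-oxygen bond forms, a carbon-hydrogen bond breaks, a hydrogen-oxygen bond breaks, a carbon-oxygen single bond becomes a double bond and a carbon-oxygen double bond becomes a single bond; the members of its class, steps that start from two molecules, drawn from a public data set and recomputed here, share this pattern. The class takes in which changing bonds share an atom and leaves out all else in a structure; in size the members go up to 9 non-hydrogen atoms. Formic acid is one of the two molecules: C8 bears one hydrogen, a hydroxyl group and O2 through a double bond, and O2 carries no other atom. Isobutanol is the other: C3 is a methylene carbon bearing H3, a second hydrogen, O5 and an isopropyl group, and O5 bears H5. H3 passes from carbon to carbon, from C3 to C8, and H5 passes from oxygen to oxygen, from O5 to O2. C3-O5 rises to a double bond and C8-O2 drops to a single bond. At the saddle point C8, H3, C3, O5, H5 and O2 form a ring of six atoms. New in the products are the two hydroxyl groups on one carbon of methanediol, where C8 now bears two hydrogens and O2 bears the former H5, and the aldehyde group of isobutyraldehyde, where C3 bears one hydrogen and O5 through a double bond. The geometries come from B3LYP-D3(BJ)/def2-SVP; the barriers, electronic energies in the gas phase, count from the separated molecules. At M06-2X/def2-TZVP this step's barrier is 36.9 kcal/mol, at ωB97M-V/def2-TZVP 38.3 kcal/mol: a move by +1.4 kcal/mol. The class's own record, 30 steps computed alike: a median move of +1.1 kcal/mol, eight of ten from +0.3 kcal/mol to +1.7 kcal/mol: this step lies inside that span. An estimate for a next step of the class computed alike: its barrier at M06-2X/def2-TZVP and the class's median on top, 0.8 kcal/mol either way, for the barrier at ωB97M-V/def2-TZVP; eight of ten or more of the counted steps bear that out. On this step itself the barrier at M06-2X/def2-TZVP lies 1.4 kcal/mol from the one at ωB97M-V/def2-TZVP; the median added brings it to 38.0 kcal/mol, 0.3 kcal/mol away: within the allowance. This step belongs to the 30 steps counted.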